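I start with what the forecaster had in front of it. It saw the two structures, the bonds that change, the level and the medium. It saw no number of the calculation: no length, no energy, no bond order. So I look at the same drawing: `[H]/N=[C:1](\[C:6]#[CH:7])[CH3:5]>>[H]/N=[c:1]1\[cH:7][c:6]1[CH3:5]`.

I read it atom by atom. On the left, C1 is the imine carbon. It carries the nitrogen, the methyl group C5 and the alkyne through C6. C6 and C7 share a triple bond, and C7 is the terminal carbon. On the right, C1, C6 and C7 form a three-membered ring. The methyl group stands on C6. The nitrogen stays on C1. So C5-C1 breaks, C5-C6 forms and C1-C7 closes the ring. Two bonds form and one breaks, in the same step.

Now the forecaster's reasoning. The forecaster pictured the methyl group moving across from C1 to C6. The forecaster reasoned that a plain methyl group would have no lone pairs or pi system to bridge with. The forecaster expected a product far above the reactant, with a three-membered ring and an exocyclic double bond to pay for. The forecaster concluded that the transition state should follow that product and be late. It expected the methyl group roughly midway between C1 and C6. It expected C5-C1 stretched beyond a normal single bond and C5-C6 not much shorter. It reasoned that an unaided methyl shift and a new small ring would both add to the barrier.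

Now I go to the calculation. I take one bond at a time, and I do not move on until its number stands.

I begin with the bond that must break. In the calculation I find C5-C1 measuring 1.51 Å at the reactant end of the path. Then comes C5-C1 measuring 2.01 Å at the transition state. The forecast of 2.05 Å for C5-C1 is 0.04 Å longer than the calculated value and counts as a hit.

Next is the bond that the methyl group makes to the alkyne carbon. Its goal is C5-C6 measuring 1.48 Å at the product end of the path. The path passes through C5-C6 measuring 1.87 Å at the transition state. The forecast of 2.00 Å for C5-C6 is 0.13 Å longer than the calculated value and counts as a hit.

The ring closure remains. Its goal is C1-C7 measuring 1.44 Å at the product end of the path. The optimised geometry on the way holds C1-C7 measuring 2.58 Å at the transition state.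

What moves at the top of the path? The computed mode is a single imaginary frequency of 685i cm-1. C5-C6 makes up 67% of the stretching of the three forming and breaking bonds in the imaginary mode, and C5-C1 makes up 32% of the stretching of the three forming and breaking bonds in the imaginary mode. C1-C7 makes up 1% of the stretching of the three forming and breaking bonds in the imaginary mode.

Lengths alone leave me unsure how far each bond has come, so I turn to electrons. Here the charges are IAO charges and the bond orders are of Wiberg's kind, in the IAO basis, at B3LYP-D3(BJ)/def2-SVP. The calculation assigns a bond order of 0.47 for C5-C6 at the transition state, a bond order of 0.11 for C1-C7 and a bond order of 0.38 for C5-C1. The alkyne pair carries a bond order of 1.97 for C6-C7.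

Now the charges, one atom at a time. For C1 the calculation pairs 0.18 e on C1 at the reactant end of the path with 0.29 e on C1 at the transition state. For C7 the pair is -0.19 e on C7 at the reactant end of the path and -0.33 e on C7 at the transition state.

Next I want the progress of each bond. C5-C1 stands at 63% of its change in bond order, and C5-C6 stands at 44% of its change in bond order. C1-C7 stands at 9% of its change in bond order. The three forming and breaking bonds have made 39% of their change in bond order on average. The blind forecast that the transition state would be late does not hold: this is an early transition state.

Only the energy is left. Here energies are given in electronic energy at ωB97M-V/def2-TZVP//B3LYP-D3(BJ)/def2-SVP in the gas phase, unless something else is named, and a barrier is counted from the minimum at the reactant end of the path. The step carries an 11.1 kcal/mol reaction energy in electronic energy between the minima at the two ends of the path at ωB97M-V/def2-TZVP//B3LYP-D3(BJ)/def2-SVP in the gas phase. The climb itself comes out as an 81.9 kcal/mol barrier in electronic energy above the minimum at the reactant end of the path at ωB97M-V/def2-TZVP//B3LYP-D3(BJ)/def2-SVP in the gas phase. The blind forecast of 74.0 kcal/mol for the barrier in electronic energy above the minimum at the reactant end of the path at ωB97M-V/def2-TZVP//B3LYP-D3(BJ)/def2-SVP in the gas phase lies 7.9 kcal/mol under the calculated value.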